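`C[N:8]=[N+:6]=[N-:5].NC(=O)[CH:9]=[CH2:1]>>C[N:8]1[N:6]=[N:5][C@H:9](C(N)=O)[CH2:1]1`

`Fc1ccc([N:8]=[N+:6]=[N-:5])cc1.NC(=O)[CH:9]=[CH2:1]>>NC(=O)[C@H:9]1[N:5]=[N:6][N:8](c2ccc(F)cc2)[CH2:1]1`

The two reactions drawn here belong to one class: read from left to right, each is a 1,3-dipolar cycloaddition of an azide to an alkene.

What stays the same in the methyl member and the 4-fluorophenyl member is the alkene: one bottle serves both. Its double bond is C1-C9, with C1 a plain methylene end and C9 carrying one hydrogen and an amide group whose nitrogen has no substituent. The azide core is shared as well: a chain of three nitrogens, N8, N6 and N5, drawn with a positive charge on the middle atom N6 and a negative charge on the end atom N5. N8 is the nitrogen that bears the substituent.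

The bond changes are also shared. Two bonds form, N8-C1 and N5-C9, and each joins an end of the azide chain to an end of the alkene. No bond breaks. N8-N6 drops to a single bond, and C1-C9 drops to a single bond.

The one thing changed is the group on N8: a methyl group in the methyl member, and in the 4-fluorophenyl member a benzene ring bonded to N8 through one ring carbon, with fluorine on the carbon opposite. Either way the group sits directly on N8, an atom that gains a bond.

The products are five-membered rings built from N8, N6, N5, C9 and C1, with a double bond between N6 and N5. N8 keeps its group, C1 is a ring methylene next to N8, and C9, next to N5, holds the amide group and one hydrogen.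

Two barriers that lie 1.0 kcal/mol or less apart count as too close to call; one set of geometries, from B3LYP-D3(BJ)/def2-SVP, serves both levels; every barrier below is an electronic energy in the gas phase; the zero of both barriers is the separated molecules.

For the methyl member the barrier at B3LYP-D3(BJ)/def2-SVP is 9.0 kcal/mol, for the 4-fluorophenyl member it is 10.1 kcal/mol: the methyl member has the lower one, by 1.1 kcal/mol.

The methyl member's barrier stands at 14.2 kcal/mol and the 4-fluorophenyl member's at 15.9 kcal/mol at ωB97M-V/def2-TZVP; the methyl member's is the lower by 1.7 kcal/mol.

The methyl member's barrier moves by +5.2 kcal/mol from B3LYP-D3(BJ)/def2-SVP to ωB97M-V/def2-TZVP, the 4-fluorophenyl member's by +5.8 kcal/mol; the gap, the 4-fluorophenyl member's barrier less the methyl member's, goes from +1.1 kcal/mol to +1.7 kcal/mol: a move of 0.6 kcal/mol.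

With 490 pairs of 505 reactions of this class counted, barriers move by 6.2 kcal/mol in the median, gaps by 0.4 kcal/mol, each taken without its sign; in eight of ten pairs the gap moves by 0.8 kcal/mol at most; the order that is called at B3LYP-D3(BJ)/def2-SVP, in 278 pairs, stands at ωB97M-V/def2-TZVP in 240, is turned round in none and is too close to call in 38; this pair is one of those counted.

With a further pair of the class in view, carry the gap over from B3LYP-D3(BJ)/def2-SVP to ωB97M-V/def2-TZVP unchanged and allow 0.8 kcal/mol, which covers eight cases of ten; a single barrier is another matter: its median move, 6.2 kcal/mol, is at least twice the gap's, 0.4 kcal/mol; none of these numbers says how accurate either level is.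

For this pair the gap's move is 0.6 kcal/mol: within the 0.8 kcal/mol of eight in ten; the methyl member has the lower barrier at B3LYP-D3(BJ)/def2-SVP and at ωB97M-V/def2-TZVP alike: the order holds.

How often such an estimate holds was counted on some computed cases of the class; for further cases it may hold less often.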